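`C/C(CC#N)=[C:8]1\[CH2:4][C:3](=O)[O:1]1`

The bonds you have to break are C4-C3 and O1-C8, and here is the step as drawn: `C/C(CC#N)=[C:8]1\[CH2:4][C:3](=O)[O:1]1>>CC(CC#N)=[C:8]=[CH2:4].O=[C:3]=[O:1]`. The step drawn here, read from left to right, is a loss of carbon dioxide from a 4-alkylidene beta-lactone to an allene.

What do you start from? The reactant `C/C(CC#N)=[C:8]1\[CH2:4][C:3](=O)[O:1]1` is one molecule with a four-membered ring of three carbons and one oxygen. In that ring, O1 is joined to the carbonyl carbon C3 and to the alkene carbon C8, and the methylene carbon C4 stands between C3 and C8. Outside the ring, C8 carries a double bond to a carbon bearing a methyl group and a cyanomethyl group.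

What stands on the product side? You find two molecules, the allene `[CH2:4]=[C:8]=C(C)CC#N` and carbon dioxide `O=[C:3]=[O:1]`. The allene has C8 as its central carbon, between two double bonds, and C4 as its methylene end. Carbon dioxide has C3 as its central carbon, and O1 is one of its two oxygens.

And which bonds are new? Do any atoms that were apart in the reactant become bonded? No, the new bonding lies between atoms already joined by single bonds in the ring: C4-C8 rises to a double bond, and C3-O1 rises to a double bond.

Everything here is at B3LYP-D3(BJ)/def2-SVP in the gas phase, the geometries and harmonic frequencies too; for both reaction energies the reactant side's energy is taken off the product side's: a difference between the separate, relaxed molecules of the two sides; in this class one molecule becomes two; free energies are for ideal gases at 298.15 K, each species at 1 atm. The electronic reaction energy of this step, 1.4 kcal/mol, becomes -12.5 kcal/mol in free energy: the correction amounts to -13.9 kcal/mol. -11.9 kcal/mol is the entropy term by itself: splitting one molecule into two trades vibration for translation and rotation; beside the entropy term stands -2.0 kcal/mol of zero-point energy and thermal enthalpy. Over 8,144 computed steps of every class in which one molecule becomes two (up to 24 non-hydrogen atoms), the corrections have their median at -15.1 kcal/mol; -17.1 kcal/mol to -13.3 kcal/mol holds four in five; a step of an unknown class can go by this: take 15.1 kcal/mol off its electronic reaction energy, give or take 2.0 kcal/mol. The margin is too narrow for some kinds of splitting, though, which take off about 18 kcal/mol. The 60 steps counted for this class have their median correction at -14.1 kcal/mol, and four in five of the corrections lie between -14.3 kcal/mol and -13.6 kcal/mol; the step told here stands inside that range. With the class known, take 14.1 kcal/mol off a further step's electronic reaction energy to get the one in free energy, with a margin of 0.5 kcal/mol, that range's farthest reach from its median; what the margin covers is the correction's spread, not the error of a reaction energy. This step by the coarser rule: -13.7 kcal/mol, against -12.5 kcal/mol from the calculation, a gap of 1.2 kcal/mol, inside that rule's margin of 2.0 kcal/mol. The class's rule, worked likewise: 1.4 kcal/mol less 14.1 kcal/mol gives -12.7 kcal/mol, 0.2 kcal/mol from the computed -12.5 kcal/mol, inside the class's margin of 0.5 kcal/mol; the nearer estimate is the class's.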